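What has to happen in `CCO/[C:1]([C:2](CC)=[O:7])=[C:5](\C)[O:9][C:8](C)=O>>CCO/[C:1](=[C:2](\CC)[O:7][C:8](C)=O)[C:5](C)=[O:9]`, and how high is the barrier for it?

Start with the bonds: O7-C8 forms and O9-C8 breaks. Those are the only two bonds that appear or vanish outright, and both of them end at C8. C8 is the carbonyl carbon of the acetyl group, the carbon that bears a methyl group and a doubly bonded oxygen of its own. That group keeps all of this and changes one thing, its partner: on the left it is tied to O9, on the right to O7.

Now read what lies between those two oxygens. On the left, O9 is attached to C5, which also bears a methyl group and is joined to C1 by a double bond. C1 bears the ethoxy group and is bonded to C2, and C2 is a ketone carbon with an ethyl group and a double bond to O7. So O7 and O9 are the two ends of one chain of five atoms: O7, C2, C1, C5, O9.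

Moving the acetyl group from one end of that chain to the other forces the bonds along it to change. C2-C1 rises to a double bond and C1-C5 drops to a single bond. C5-O9 rises to a double bond and O7-C2 drops to a single bond. On the right, then, C5 is the ketone carbon, with its methyl group and O9, while C2 is the alkene carbon, with its ethyl group and the acetylated O7. The ethoxy group stays on C1 throughout. Both sides are enol esters with a ketone attached, and the two ends have exchanged their roles. All of this belongs to one step, and the question is what it costs.

Each number in a solvent rests on single points at the gas-phase geometries, in electronic energy at B3LYP-D3(BJ)/def2-SVP, and is set against the gas phase; the barrier is counted from the minimum at the reactant end of the path; up to 0.5 kcal/mol counts as about the same. The calculation finds a barrier of 13.9 kcal/mol in the gas phase for this step. The conductor-like model leaves the barrier unchanged to the tenth of a kcal/mol in acetonitrile and leaves it unchanged to the tenth of a kcal/mol in toluene: both count as about the same as in the gas phase. SMD lowers the barrier by 0.3 kcal/mol in acetonitrile and lowers it by 0.3 kcal/mol in toluene: both count as about the same as in the gas phase. For each solvent the two continuum models, the conductor-like one and SMD, give barriers within 0.5 kcal/mol of each other. By charge is meant the IAO charge. The labelled atoms are the five atoms of the chain and the acetyl carbon C8; at them O7-C8 forms, O9-C8 breaks, C2-C1 and C5-O9 rise to double bonds, and O7-C2 and C1-C5 drop to single bonds. At the transition state the labelled atoms bear about as much charge, signs aside, as at the reactant end of the path. Take 100 steps computed alike whose labelled atoms bear about as much charge, signs aside, at the transition state: acetonitrile in the conductor-like model lowers the barrier in 54 of them, leaves it about the same in 33 and raises it in 13; this step is among the 33 with about the same barrier; in SMD acetonitrile leaves this step's barrier about the same.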